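`C[C:8]#[N+:1][S-:6].O=S(=O)(c1ccc(Cl)cc1)[C:2]#[N:4]`

Question: what does a methyl group in place of the hydrogen on C8 do to the step in which the unit holding C8, N1 and S6 adds across the cyano group of a sulfonyl partner?

Answer: the single change is the group on C8, hydrogen in one member and methyl in the other, and everything else in the two reactions is alike. The methyl member reacts as drawn in `C[C:8]#[N+:1][S-:6].O=S(=O)(c1ccc(Cl)cc1)[C:2]#[N:4]>>C[c:8]1[n:1][s:6][c:2](S(=O)(=O)c2ccc(Cl)cc2)[n:4]1`. The hydrogen member starts from `[CH:8]#[N+:1][S-:6]` and the same partner, `[N:4]#[C:2]S(=O)(=O)c1ccc(Cl)cc1`. C8 is bonded to N1 and N1 to S6; in the partner, C2 is bonded to N4 and carries the sulfonyl group. Two bonds form, C8-N4 and S6-C2. The product, `C[c:8]1[n:1][s:6][c:2](S(=O)(=O)c2ccc(Cl)cc2)[n:4]1`, holds a five-membered ring. The varied group stands directly on C8, an atom that gains a bond in this step.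

What does this change do to the barrier, what happens to each new bond at the transition state, and where does the step end? For the energies that come now, unless something else is named, barriers are counted from the complex of the two partners and given in electronic energy, in the gas phase, at ωB97M-V/def2-TZVP//B3LYP-D3(BJ)/def2-SVP. The calculation then finds that from the hydrogen member to the methyl member the barrier in electronic energy above the complex of the two partners at ωB97M-V/def2-TZVP//B3LYP-D3(BJ)/def2-SVP in the gas phase goes down by 1.5 kcal/mol, from 6.3 kcal/mol to 4.8 kcal/mol.

The group stands on C8, and the bond that C8 makes is the one to ask about at the transition state. How long is C8-N4 in each member there? C8-N4 at the transition state of the methyl member, 2.38 Å, is longer than that bond at the transition state of the hydrogen member, 2.34 Å. The bond at the other end of the new ring is S6-C2, between the sulfur of the one molecule and the cyano carbon of the other. How long is it? S6-C2 at the transition state of the methyl member, 2.40 Å, is shorter than that bond at the transition state of the hydrogen member, 2.48 Å.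

Distances are one measure; bond orders are the other. For those, the bond orders are of Wiberg's kind, in the IAO basis, at B3LYP-D3(BJ)/def2-SVP. How far has each bond come, member against member? The two members are about the same in the share of its change in bond order that C8-N4 has made and the share of its change in bond order that S6-C2 has made, all at the transition state. Along the path as a whole, the transition state is early in both members.

The step ends in the ring product in each member. How do the two ends of the path compare? The reaction energy in electronic energy between the minima at the two ends of the path at ωB97M-V/def2-TZVP//B3LYP-D3(BJ)/def2-SVP in the gas phase for the hydrogen member, -63.8 kcal/mol, is lower than that for the methyl member, -59.7 kcal/mol.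

And the barrier beside the S6-C2 distance at the transition state?

In this pair the lower barrier in electronic energy above the complex of the two partners at ωB97M-V/def2-TZVP//B3LYP-D3(BJ)/def2-SVP in the gas phase goes with the shorter S6-C2 distance at the transition state.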